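`CC(C)/[CH:2]=[S+:9]/[O-:8].Brc1ccc([CH:4]=[CH2:7])cc1>>CC(C)[C@@H:2]1[S:9][O:8][C@@H:4](c2ccc(Br)cc2)[CH2:7]1`

`CC(C)/[CH:2]=[S+:9]/[O-:8].CN(C)C(=O)[CH:4]=[CH2:7]>>CC(C)[C@H:2]1[S:9][O:8][C@H:4](C(=O)N(C)C)[CH2:7]1`

The pair shown is made of two reactions of a single class: from left to right as drawn, a 1,3-dipolar cycloaddition of a sulfine (a thiocarbonyl oxide) to an alkene each time.

One group separates the two structures: C4 bears a 4-bromophenyl group in the 4-bromophenyl member and a dimethylcarbamoyl group in the dimethylcarbamoyl member. In the 4-bromophenyl member, C4 is bonded to a carbon of a benzene ring whose bromine stands opposite that attachment; in the dimethylcarbamoyl member, it is bonded to the carbonyl carbon of the dimethylamide group. On the left-hand side of each member stand two separate molecules. One is the sulfine, in which C2, carrying an isopropyl group and one hydrogen, is doubly bonded to S9, and S9 is singly bonded to O8, with a formal positive charge on S9 and a formal negative charge on O8. The other is the alkene, with a double bond between C4 and the terminal methylene carbon C7. On the right-hand side stands one molecule, a five-membered ring that runs C2, S9, O8, C4, C7 and back to C2, with no formal charges. Two bonds form, C2-C7 and O8-C4, and no bond breaks as drawn. C2-S9 drops to a single bond, and so does C7-C4. The changed group sits directly on an atom whose bonds change, on each side: on the alkene carbon C4 on the left, and on the ring carbon C4, bonded to O8 and C7, on the right.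

The four reaction energies are computed at B3LYP-D3(BJ)/def2-SVP for the gas phase; two reaction energies within 1.0 kcal/mol of each other are too close to call; otherwise the more negative one is named as the lower; the structures of reactants and products were optimised once, at B3LYP-D3(BJ)/def2-SVP, and their harmonic frequencies come from that level too; either member's reaction energy is a difference between the separate, relaxed molecules of the two sides: right-hand side less left-hand side; each free energy is that of ideal gases at 1 atm and 298.15 K; where two molecules become one, the free motion of two is traded for vibration in one, and the entropy so lost puts the reaction energy in free energy above the electronic one. For the reaction energy in electronic energy the calculation returns -43.7 kcal/mol for the 4-bromophenyl member and -47.5 kcal/mol for the dimethylcarbamoyl member: a difference of 3.8 kcal/mol, and the dimethylcarbamoyl member lies lower. In free energy, -25.2 kcal/mol is computed as the reaction energy of the 4-bromophenyl member, -28.6 kcal/mol as that of the dimethylcarbamoyl member: a difference of 3.4 kcal/mol, and the dimethylcarbamoyl member lies lower. On paper, the dimethylcarbamoyl member's reaction forwards and the 4-bromophenyl member's backwards add up to an exchange, whose energy is the dimethylcarbamoyl member's reaction energy less the 4-bromophenyl member's. Between electronic energy and free energy the shifts in reaction energy are +18.5 kcal/mol for the 4-bromophenyl member, +18.9 kcal/mol for the dimethylcarbamoyl member; the difference reads -3.8 kcal/mol in electronic energy and -3.4 kcal/mol in free energy and so changes by 0.4 kcal/mol. The count for this class covers 480 pairs built from 376 reactions: 0.5 kcal/mol is the median size of a difference's change, 18.6 kcal/mol that of a reaction energy's shift; in eight pairs out of ten the change is 1.0 kcal/mol or less; ranking is possible in electronic energy for 374 pairs: in free energy the ranking comes out the same in 337, opposite in none, too close to call in 37; this pair is part of that count. If a further pair from the class is to be judged, carry the difference in electronic energy over unchanged; eight times out of ten the difference in free energy lies within 1.0 kcal/mol of that; the lower member stays the lower in 337 of 374 pairs that can be ranked; single reaction energies are shifted at least twice as much, 18.6 kcal/mol against 0.5 kcal/mol in the median; agreement between the two settings is counted; the accuracy of the harmonic treatment is a separate matter. This pair: a change of 0.4 kcal/mol in the difference, within the 1.0 kcal/mol that covers eight pairs in ten; the ranking is the same both times: the dimethylcarbamoyl member lies lower in electronic energy and in free energy.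

How often such an estimate holds was counted on some computed cases of the class; for further cases it may hold less often.

A basis as small as def2-SVP describes oxidised sulfur poorly. On the same geometries the more reliable ωB97M-V/def2-TZVP gives electronic reaction energies of -35.7 kcal/mol for the 4-bromophenyl member and -38.2 kcal/mol for the dimethylcarbamoyl member.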